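`C=[C:7](C#N)[C:2](=[C:4](O)O)[NH2:8]`

The forecaster's first thought was that C7 should simply hop from one alkene carbon to its neighbour. I start there too, with the drawing in front of me.

The reactant is `C=C(C#N)C(N)=C(O)O`, with labels `C=[C:7](C#N)[C:2](=[C:4](O)O)[NH2:8]`. C2 carries the amino nitrogen N8 and the vinyl carbon C7. C4 carries two hydroxyl groups. C7 itself holds a cyano group and a methylene end. The product is `C=[C:7](C#N)[C:4](O)(O)[C-:2]=[NH2+:8]`. I read off the changes. C4-C7 forms. C2-C7 breaks. C4-C2 drops to a single bond. C2-N8 rises to a double bond. After that, C4 has four single bonds, and C2 has only two neighbours and a formal negative charge next to a positive nitrogen. Three atoms do the work: C2, C4 and C7. They make a ring of three atoms at the saddle point.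

Now the forecast, step by step. The forecaster pictured the product as a carbon with two bonds, softened only by the lone pair of its amino neighbour. It reasoned that giving up the double bond of a closed-shell alkene for such a carbon should cost a great deal of energy. It thought that the way back should have a barrier of its own, since the amino group would make the two-bonded carbon reluctant to take a migrating group. The forecaster concluded that the forward barrier should be the cost of the reaction plus that return barrier. From the costly reaction it inferred that the transition state would be late and would look like the product. So it expected C7 to bridge the two carbons unevenly, with the new bond to C4 expected to be short already and the old bond to C2 expected to be stretched further. The forecaster thought that the cyano group would give the migrating carbon little help.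

I go to the geometry first. Where does C7 start? The calculation gives a C2-C7 distance of 1.47 Å at the reactant end of the path. Where does it end? The calculation gives a C4-C7 distance of 1.54 Å at the product end of the path. Those are my two reference marks for the shift.

Now the saddle point. For the new bond the calculation gives a C4-C7 distance of 1.85 Å at the transition state. On this length: the forecast of 1.85 Å for C4-C7 came out exactly right, which counts as a hit. Next the old bond, for which the calculation gives a C2-C7 distance of 1.83 Å. On this length: the forecast of 2.05 Å for C2-C7 came out 0.22 Å too long.

Lengths are one way to look. Bond orders are another, and I need a convention for them: charges are IAO charges and bond orders are Wiberg bond orders in the IAO basis, at B3LYP-D3(BJ)/def2-SVP. The calculation gives a bond order of 0.48 for C4-C7 at the transition state and a bond order of 0.52 for C2-C7. The two bonds of the frame come next, with a bond order of 1.32 for C2-N8 and a bond order of 1.19 for C4-C2. How far along is each migrating bond? By the calculation, C4-C7 has made 52% of its change in bond order, and C2-C7 has made 53% of its change in bond order. The calculation also gives a synchronicity of 0.99 at the transition state. As for the course of the path, the path runs in one stage. On the place of the saddle point: the blind forecast that the transition state would be late does not hold: the transition state is central.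

Does charge move while C7 bridges? I check C2, the atom that ends up with two neighbours. The calculation gives -0.08 e on C2 at the reactant end of the path and -0.16 e on C2 at the transition state. For C4 it gives 0.42 e on C4 at the reactant end of the path and 0.44 e on C4 at the transition state.

Only the energies remain. I fix the convention before I quote any: what follows is electronic energy at ωB97M-V/def2-TZVP on geometries from B3LYP-D3(BJ)/def2-SVP in the gas phase wherever nothing else is named, with each barrier counted from the minimum at the reactant end of the path. What does the whole shift cost from end to end? The calculation gives a 40.3 kcal/mol reaction energy in electronic energy between the minima at the two ends of the path at ωB97M-V/def2-TZVP//B3LYP-D3(BJ)/def2-SVP in the gas phase. Then the height of the saddle point. On the geometry's own method the calculation gives a barrier in electronic energy above the minimum at the reactant end of the path at B3LYP-D3(BJ)/def2-SVP in the gas phase that comes to 72.2 kcal/mol. A second functional gives a barrier in electronic energy above the minimum at the reactant end of the path at M06-2X/def2-TZVP//B3LYP-D3(BJ)/def2-SVP in the gas phase that comes to 69.4 kcal/mol. The reference method of this account gives a barrier in electronic energy above the minimum at the reactant end of the path at ωB97M-V/def2-TZVP//B3LYP-D3(BJ)/def2-SVP in the gas phase that comes to 69.4 kcal/mol. On the barrier: the blind forecast of 56.0 kcal/mol for the barrier in electronic energy above the minimum at the reactant end of the path at ωB97M-V/def2-TZVP//B3LYP-D3(BJ)/def2-SVP in the gas phase came out 13.4 kcal/mol too low.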